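Which bonds have to be broken and made in `c1coc([C@H:6]2[C@H:2]3[CH:1]=[CH:10][C@H:5]([CH:8]=[CH:4]3)[CH2:11]2)c1>>[cH:10]1[cH:1][cH:2][cH:4][cH:8][cH:5]1.c1coc([CH:6]=[CH2:11])c1`?

Two bonds have to break, C2-C6 and C5-C11, and the remaining changes are changes of bond order between atoms already joined. The step drawn here, read from left to right, is a retro-Diels-Alder loss of an alkene from a bicyclooctadiene to an arene.

Take the reactant atom by atom. C2 and C5 are the two bridgeheads of the bicyclic frame, each bearing one hydrogen. Three bridges join them: C1 and C10 linked by a double bond, C4 and C8 linked by a second double bond, and the saturated pair C6 and C11. C2 is bonded to C1, C4 and C6; C5 is bonded to C10, C8 and C11. C6 carries one hydrogen and a furan ring, attached through the ring carbon next to the oxygen, and C11 is a methylene carbon bearing two hydrogens. The furan ring itself is the same on both sides of the arrow.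

The two bonds that break are the links from the saturated bridge to the bridgeheads: C2-C6 at the carbon with the furan ring, and C5-C11 at the methylene end. On the product side, C11-C6 rises to a double bond, giving a vinyl group on the furan, with C6 bearing one hydrogen and C11 two. The other six carbons make a benzene ring, in the order C10, C1, C2, C4, C8, C5, each bearing one hydrogen. C2-C1, C2-C4, C10-C5 and C5-C8 gain double-bond character in that ring, and C1-C10 and C8-C4, double in the reactant, become ring bonds of the same kind.

The geometries come from B3LYP-D3(BJ)/def2-SVP; the barriers, electronic energies in the gas phase, count from the reactant at its lowest located minimum. This step's barrier reads 23.1 kcal/mol at B3LYP-D3(BJ)/def2-SVP and 21.2 kcal/mol at B3LYP-D3(BJ)/def2-TZVP, a move by -1.9 kcal/mol. The class's own record, 112 steps computed alike: a median move of -2.5 kcal/mol, eight of ten from -2.8 kcal/mol to -2.1 kcal/mol: this step lies over the upper end of that span. The barrier at B3LYP-D3(BJ)/def2-SVP with the class's median added came within 0.4 kcal/mol of the barrier at B3LYP-D3(BJ)/def2-TZVP in eight of ten or more of these steps: allow for as much on a next step of the class. For this step the sum did not come within the allowance: 20.6 kcal/mol, 0.6 kcal/mol from its barrier at B3LYP-D3(BJ)/def2-TZVP; with nothing added the two barriers lie 1.9 kcal/mol apart; this step is one of the 112 steps counted. On the same geometries the more reliable ωB97M-V/def2-TZVP gives this step a barrier of 32.4 kcal/mol.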